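Notes to self, starting from the drawing: `COC[C@:4]1(F)[CH:8]=[CH:2][C:7]1=O>>COC/[C:4](F)=[CH:8]/[CH:2]=[C:7]=O`. On the left, C4 carries a fluorine and a methoxymethyl group, and its other two bonds go to its ring neighbours, C8 and C7. A methylene stands between C4 and the ether oxygen of that group. C7 is the carbonyl carbon, so the ring oxygen-free skeleton has one carbon bearing an exocyclic oxygen right next to the carbon bearing fluorine. C8 and C2 each carry one hydrogen and are joined by the ring double bond. The reactant is a four-membered ring of carbons, a cyclobutenone, and C4 is its stereocentre.

Now the right-hand side. The ring is gone and the skeleton is an open chain of four carbons. C7-C4 breaks. C7 keeps its oxygen and gets a second double bond, which makes that end a ketene. C7-C2 rises to a double bond. C8-C4 rises to a double bond as well, and C2-C8 drops to a single bond. The fluorine and the methoxymethyl group both stay on C4, which is now an alkene carbon and no longer a stereocentre. The drawing instead fixes the geometry of the C8-C4 double bond. C8 and C2 still carry their hydrogens.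

Bookkeeping for the step: one molecule goes in, one comes out, one bond breaks, none forms, and three bonds change order. The ether end of the chain plays no part in that list. What is left to ask about this ring opening is how high its barrier is.

Each number in a solvent rests on single points at the gas-phase geometries, in electronic energy at B3LYP-D3(BJ)/def2-SVP, and is set against the gas phase; the barrier is counted from the minimum at the reactant end of the path; up to 0.5 kcal/mol counts as about the same. The calculation gives a barrier of 31.9 kcal/mol in the gas phase. The conductor-like model raises the barrier by 1.4 kcal/mol in acetonitrile and raises it by 0.8 kcal/mol in toluene. SMD raises the barrier by 1.8 kcal/mol in acetonitrile and raises it by 1.1 kcal/mol in toluene. For each solvent the two continuum models, the conductor-like one and SMD, give barriers within 0.5 kcal/mol of each other. Charges are IAO charges. The labelled atoms are the four ring carbons as drawn, C4 with the fluorine, C8 and C2 of the ring double bond, and the carbonyl carbon C7; C7-C4 breaks, C7-C2 and C8-C4 rise to double bonds, and C2-C8 drops to a single bond. Signs aside, the labelled atoms bear about as much charge at the transition state as at the reactant end of the path: within 0.10 e. Of every 100 of the 8,461 steps computed alike whose labelled atoms bear about as much charge, signs aside, at the transition state, within 0.10 e, acetonitrile in the conductor-like model lowers the barrier in 54, leaves it about the same in 33 and raises it in 13: this step is one of the 13 with the higher barrier; in SMD acetonitrile raises this step's barrier.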